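Which bonds have to be made and which broken, and between which labelled atoms, when `C[c:8]1[n:6][n:1](C2CCCC2)[c:5](=O)[o:7]1>>C[C:8]#[N+:6][N-:1]C1CCCC1.O=[C:5]=[O:7]` runs from left to right?

As drawn, from left to right, this step is a loss of carbon dioxide from a 1,3,4-oxadiazol-2(3H)-one to a nitrile imine.

Two bonds have to break, C8-O7 and N1-C5, and both belong to the five-membered ring of the reactant. Read the labels around that ring: C8 is joined to N6, N6 to N1, N1 to C5, C5 to O7, and O7 back to C8. Cutting the two bonds divides the ring into two fragments, one holding C8, N6 and N1, the other holding C5 and O7. Between atoms that stand apart in the reactant, no bond is made. What has to be made is added bond order between atoms that are already neighbours.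

Now look at what sits on the reacting atoms. C8 carries a methyl group, and it keeps that group. N1 carries a cyclopentyl group, attached through one ring carbon, and it keeps that group as well. C5 carries a doubly bonded oxygen atom outside the ring. N6 and O7 carry no substituent. The reactant has no formal charge on any atom.

C8-N6, drawn as a double bond in the ring, rises to a triple bond. N6 now bears a formal positive charge and N1 a formal negative charge, and N6-N1 is drawn as a single bond on both sides of the arrow. C5-O7, drawn as a single bond in the ring, rises to a double bond. C5 now bears two double bonds to oxygen, and that fragment leaves as carbon dioxide.

In this class one molecule passes through the saddle point; level, geometries and harmonic frequencies: B3LYP-D3(BJ)/def2-SVP, gas phase; both barriers count from the reactant at its lowest located minimum. The energy that vibrations keep at absolute zero, the zero-point energy, differs between starting point and saddle point: that difference is added. The barrier goes from 55.4 kcal/mol in electronic energy to 51.8 kcal/mol with zero-point energy: by -3.6 kcal/mol. In the 83 reactions counted for this class the median correction is -3.3 kcal/mol, four in five from -3.6 kcal/mol to -3.0 kcal/mol. A margin of 0.3 kcal/mol around the electronic barrier less 3.3 kcal/mol took in at least four in five of these reactions: keep it for a further reaction. Here: 55.4 kcal/mol less 3.3 kcal/mol leaves 52.1 kcal/mol, against 51.8 kcal/mol computed: 0.3 kcal/mol apart, inside the margin.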